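Notes to self on the nitrile oxide plus vinyl ketone case. What the forecaster could see: the drawn structures, the list of bonds that change, and the question asked. What it could not see: any energy, any length, any bond order from the calculation.

Structures to start with. The reaction is `Cl[C:4]#[N+:9][O-:2].CC(C)C(=O)[CH:3]=[CH2:7]>>CC(C)C(=O)[C@H:3]1[C:4](Cl)=[N:9][O:2][CH2:7]1`, and partner A is `[O-:2][N+:9]#[C:4]Cl`, which bears O2, C4 and N9, and partner B is `[CH2:7]=[CH:3]C(=O)C(C)C`, which bears C3 and C7. As drawn, C4 carries the chlorine and sits at one end of the three-atom unit, with O2 at the other end and N9 in between. In the other molecule C3 bears the acyl group and C7 is the terminal methylene carbon. C4-C3 forms and O2-C7 forms, so a five-membered ring closes in the product `CC(C)C(=O)[C@@H]1CON=C1Cl`.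

Now the forecast. The forecaster reasoned that O2 would act as the nucleophilic end and that C7 would be the electrophilic carbon of the enone. It therefore expected the oxygen-carbon contact to be the tighter of the two at the saddle point, and it expected the carbon-carbon contact to stay longer. On the barrier, the forecaster argued that the chlorine should make the dipole reactive and that the acyl group should make the alkene a good acceptor. It expected some extra cost from putting C4 next to the acyl-bearing carbon. The forecaster thought that a ring closure releasing this much energy should have an early transition state, with both forming bonds still long.

On to the computed geometry. The reacting atoms form a ring of five atoms at the saddle point, with the enone s-trans. The optimised structure has C4-C3 measuring 2.30 Å at the transition state. On that carbon-carbon distance, the forecast of 2.32 Å for C4-C3 is 0.02 Å longer than the calculated value and counts as a hit. The other contact comes out as O2-C7 measuring 2.31 Å. The forecast of 2.12 Å for O2-C7 is 0.19 Å shorter than the calculated value.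

How far along are the bonds? A convention for my later self: by bond order is meant the Wiberg bond order in the IAO basis, by charge the IAO charge, at B3LYP-D3(BJ)/def2-SVP. With that settled, C4-C3 has made 23% of its change in bond order at the transition state, and O2-C7 has made 24% of its change in bond order. The calculation also finds that O2-C7 and C4-C3 are about equally far along at the transition state. Regarding the position of the saddle point along the path, the blind forecast that the transition state would be early holds: this is an early transition state.

Energies come at the end, and they need their convention too: the level is ωB97M-V/def2-TZVP//B3LYP-D3(BJ)/def2-SVP in the gas phase and the energies are given in electronic energy, unless something else is named; a barrier is counted from the separated molecules. At the geometry level the climb splits up as follows: the 13.5 kcal/mol of electronic energy to distort partner A, the 3.2 kcal/mol of electronic energy to distort partner B and the electronic interaction energy of -14.6 kcal/mol between them add up to the barrier of 2.1 kcal/mol in electronic energy above the separated molecules at B3LYP-D3(BJ)/def2-SVP in the gas phase. For the whole reaction there is a -58.0 kcal/mol reaction energy in electronic energy between the separate, relaxed molecules of the two sides at ωB97M-V/def2-TZVP//B3LYP-D3(BJ)/def2-SVP in the gas phase. The number to keep is a barrier in electronic energy above the separated molecules at ωB97M-V/def2-TZVP//B3LYP-D3(BJ)/def2-SVP in the gas phase that comes to 6.6 kcal/mol. For the height of the climb, the blind forecast of 12.0 kcal/mol for the barrier in electronic energy above the separated molecules at ωB97M-V/def2-TZVP//B3LYP-D3(BJ)/def2-SVP in the gas phase lies 5.4 kcal/mol over the calculated value.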